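The forecaster thought of a formyl group handed from one nitrogen to the other inside a single molecule. The whole step, with labels, is `C[NH:6][C@H:5](N)[NH:7][CH:3]=O>>[H]/[N:7]=[CH:5]\N.C[NH:6][CH:3]=O`.

Reading the drawn structures myself. The reactant `C[NH:6][C@H:5](N)[NH:7][CH:3]=O` has C5 bonded to N6, to N7 and to an amino group. N6 carries a methyl group, and N7 is bonded to the formyl carbon C3. On the product side there are two molecules, `[H]/[N:7]=[CH:5]\N` and `C[NH:6][CH:3]=O`. N6-C3 forms. N7-C3 breaks. C5-N6 breaks. C5-N7 rises to a double bond. The reacting atoms C3, N6, C5 and N7 make a ring of four atoms at the saddle point.

Now the reasoning behind the guesses. The forecaster reasoned that a four-membered arrangement would force N6 to approach C3 from a poor angle, so the barrier should sit above that of an open addition to a carbonyl group. The forecaster argued that the amino group on C5 would support the developing double bond to N7 and would make C5 willing to release N6. It reasoned that the carbonyl oxygen would absorb the charge building at C3, and that the methyl group would make N6 slightly keener to attack. On the lengths, the forecaster expected the new bond from N6 to C3 to be partly made but still long. The bond from N7 to C3 should be stretched only moderately, because the forecaster thought the carbonyl carbon could hold both nitrogens in a tetrahedral-like arrangement. The forecaster judged bond making and bond breaking to be roughly balanced, so it expected a central transition state.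

Geometry next. The calculation puts the saddle point at 1.62 Å for N6-C3 and 1.67 Å for N7-C3 and 1.96 Å for C5-N6 at the transition state. For the bond orders, a note on what they are: the bond orders are of Wiberg's kind, in the IAO basis and the charges are IAO charges, at B3LYP-D3(BJ)/def2-SVP on the data set's geometries. With that, the calculation gives a bond order of 0.73 for N6-C3 at the transition state, a bond order of 0.66 for N7-C3 and a bond order of 0.43 for C5-N6. The fourth ring bond shows a bond order of 1.21 for C5-N7. On how far each has come: N6-C3 has made 58% of its change in bond order, and N7-C3 has made 44% of its change in bond order. For the third bond, C5-N6 has made 57% of its change in bond order. As an average, the three forming and breaking bonds have made 53% of their change in bond order on average, and the calculation gives a synchronicity of 0.92 at the transition state.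

Energies. Convention for these notes: what follows is electronic energy at B3LYP-D3/TZVP in the gas phase wherever nothing else is named, with each barrier counted from the reactant as the data set optimised it on its own. The energies are the RGD1 data set's own, at B3LYP-D3/TZVP; the set assigned the saddle point to this reaction with a trained classifier and reports no path followed from it at a DFT level; bond orders and charges are ours, at B3LYP-D3(BJ)/def2-SVP on the data set's geometries. The calculation gives a barrier of 52.8 kcal/mol in electronic energy at B3LYP-D3/TZVP in the gas phase (above the reactant as the data set optimised it on its own). For the two sides it gives a reaction energy of 7.5 kcal/mol in electronic energy at B3LYP-D3/TZVP in the gas phase (between the molecules of the two sides, each as the data set optimised it on its own). The way back has a 45.3 kcal/mol reverse barrier in electronic energy at B3LYP-D3/TZVP in the gas phase (above the separate products, each as the data set optimised it on its own).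

Verdicts, item by item. On the barrier: the blind forecast of 38.0 kcal/mol for the barrier in electronic energy at B3LYP-D3/TZVP in the gas phase (above the reactant as the data set optimised it on its own) came out 14.8 kcal/mol too low. On the forming bond: the blind forecast of 1.85 Å for N6-C3 at the transition state came out 0.23 Å too long. On the breaking bond at the formyl carbon: the forecast of 1.65 Å for N7-C3 came out 0.02 Å too short, which counts as a hit. On the position of the saddle point: the blind forecast that the transition state would be central holds: the transition state is central.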